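The forecaster's first thought on seeing `C/[CH:4]=[CH:2]/[CH:6]=[CH2:9].O=C[C:3]#[C:8]c1ccccc1>>C[C@H:4]1[CH:2]=[CH:6][CH2:9][C:3](C=O)=[C:8]1c1ccccc1` was that the four-carbon chain would add across the triple bond, with both ends of the chain reaching the two alkyne carbons in one act. The step drawn here, read from left to right, is a Diels-Alder reaction with an alkyne as the dienophile. Turning an acyl group about its bond to the alkyne carbon can give more than one saddle point, and only one of them is given here, so its barrier is not shown to be the lowest; a check of eight reactions of amide, aldehyde, trifluoromethyl ketone and diester alkynes (b3lyp-d3bj with def2-svp, up to five starts each) found two to four, the two lowest about the same in height on six, close on two. Partner A is `[CH2:9]=[CH:6]/[CH:2]=[CH:4]/C`, which bears C2, C4, C6 and C9, and partner B is `O=C[C:3]#[C:8]c1ccccc1`, which bears C3 and C8.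

In the drawing, C4 carries a methyl group and C9 is a bare methylene end, while C3 carries the aldehyde group and C8 the phenyl ring. C9-C3 and C4-C8 are the two new bonds, and the ring that closes has six carbon atoms. Within that ring C6-C2 rises to a double bond, C9-C6 and C2-C4 drop to single bonds, and the triple bond C3-C8 ends as a double bond. The methyl-bearing end thus meets the phenyl-bearing carbon, and the methylene end meets the carbon with the aldehyde group.

The forecaster judged this pairing the less favoured one, because the end of the chain remote from the methyl group would prefer the carbon beta to the aldehyde group. It reasoned that this path would therefore pay a small penalty. It reasoned as well that a linear alkyne with a stiff triple bond would add with some reluctance. The forecaster expected a barrier carrying both costs. For the two new bonds, the forecaster argued from the groups at their ends. C4-C8 should trail, because it would join a methyl-bearing carbon to a phenyl-bearing carbon with the two groups in each other's way. C9-C3 should run ahead, because it would join the open methylene end to the carbon bearing the aldehyde group; here the forecaster mistook C3 for the electron-poor end of the alkyne, which is in fact the beta carbon, C8. The forecaster expected C9-C3 to be the shorter of the two at the transition state, and both should still be long next to a finished single bond. From those long distances the forecaster inferred an early transition state.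

Now the energies. The level is ωB97M-V/def2-TZVP//B3LYP-D3(BJ)/def2-SVP in the gas phase, the energies are given in electronic energy and a barrier is counted from the separated molecules, unless something else is named. Between the two molecules, the gap from the HOMO of partner A to the LUMO of partner B at B3LYP-D3(BJ)/def2-SVP, 3.8 eV, is smaller than the gap from the HOMO of partner B to the LUMO of partner A at B3LYP-D3(BJ)/def2-SVP, 6.2 eV. Reaching the saddle point asks both molecules to change shape, and a first estimate of the climb comes as a 12.0 kcal/mol barrier at B3LYP-D3(BJ)/def2-SVP in the gas phase, in electronic energy, above the separated molecules. The 13.3 kcal/mol of electronic energy to distort partner A, the 13.9 kcal/mol of electronic energy to distort partner B and the electronic interaction energy of -15.2 kcal/mol between them add up to the barrier of 12.0 kcal/mol in electronic energy above the separated molecules at B3LYP-D3(BJ)/def2-SVP in the gas phase. Of the two costs, the electronic distortion energy of partner A at B3LYP-D3(BJ)/def2-SVP in the gas phase, 13.3 kcal/mol, and that of partner B, 13.9 kcal/mol, are about the same. The calculation then arrives at a 19.8 kcal/mol barrier at ωB97M-V/def2-TZVP//B3LYP-D3(BJ)/def2-SVP in the gas phase, in electronic energy, above the separated molecules. The blind forecast of 24.0 kcal/mol for the barrier in electronic energy above the separated molecules at ωB97M-V/def2-TZVP//B3LYP-D3(BJ)/def2-SVP in the gas phase turned out 4.2 kcal/mol too high. The whole step comes to a -64.1 kcal/mol reaction energy at ωB97M-V/def2-TZVP//B3LYP-D3(BJ)/def2-SVP in the gas phase, in electronic energy, between the separate, relaxed molecules of the two sides. Over this route, the path has a single stage.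

At the transition state the reacting atoms form a ring of six atoms. The optimised structure places C9-C3 at 2.06 Å at the transition state; the forecast of 2.15 Å for C9-C3 turned out 0.09 Å too long, which counts as a hit. For the other new bond it has C4-C8 at 2.73 Å; the forecast of 2.40 Å for C4-C8 turned out 0.33 Å too short. The finished ring has C9-C3 at 1.51 Å at the product end of the path and C4-C8 at 1.52 Å.

The bond orders are of Wiberg's kind, in the IAO basis and the charges are IAO charges, at B3LYP-D3(BJ)/def2-SVP. At the saddle point the new bonds carry a C9-C3 bond order of 0.40 at the transition state and a C4-C8 bond order of 0.16. Along the chain of partner A the calculation shows a C6-C2 bond order of 1.30, a C9-C6 bond order of 1.49 and a C2-C4 bond order of 1.62. The alkyne unit has a C3-C8 bond order of 2.28. Between the molecules, partner A has given up 0.14 e of charge at the transition state, and partner B has taken up 0.14 e of charge at the transition state. Along the path C9-C3 changes before C4-C8. In terms of progress, C9-C3 has covered 39% of the way to its product bond order at the transition state, and C4-C8 has covered 15% of the way to its product bond order. The two forming bonds have made 27% of their change in bond order on average, with a synchronicity of 0.56 at the transition state. The blind forecast that the transition state would be early holds: the saddle point is early.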